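`FC(F)(F)[C:6]#[N+:5][O-:7].C[C:1](C)=[N:4]C(F)(F)F>>C[C:1]1(C)[O:7][N:5]=[C:6](C(F)(F)F)[N:4]1C(F)(F)F`

`[CH:6]#[N+:5][O-:7].C[C:1](C)=[N:4]C(F)(F)F>>C[C:1]1(C)[O:7][N:5]=[CH:6][N:4]1C(F)(F)F`

Each of the two reactions drawn here, read from left to right, is a 1,3-dipolar cycloaddition of a nitrile oxide to an imine.

What stays the same in both reactions is the imine partner: C1 carries two methyl groups and is double-bonded to N4, and N4 carries a trifluoromethyl group. The nitrile oxide in each case is a chain of three atoms, C6, N5 and O7, with a triple bond between C6 and N5, a single bond between N5 and O7, a formal positive charge on N5 and a formal negative charge on O7.

The bond changes are also shared by the trifluoromethyl member and the hydrogen member. Two bonds form: C6-N4 joins the carbon end of the nitrile oxide to the imine nitrogen, and O7-C1 joins its oxygen end to the imine carbon. No bond is drawn as breaking outright. C6-N5 drops to a double bond, and N4-C1 drops to a single bond.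

The one group that is changed sits on C6: a trifluoromethyl group in the trifluoromethyl member, a hydrogen atom in the hydrogen member. C6 gains a bond in the reaction, and the changed group is attached directly to it.

Each product is a neutral five-membered ring made of C1, O7, N5, C6 and N4. In that ring, C1 still holds its two methyl groups, N4 holds its trifluoromethyl group, and C6 holds the changed group.

The geometries come from B3LYP-D3(BJ)/def2-SVP for both kinds of energy, the harmonic frequencies from the same level; a barrier means, for both members, the height above the separated molecules; every barrier below is computed at B3LYP-D3(BJ)/def2-SVP in the gas phase; gaps of 1.0 kcal/mol or less are left uncalled; the free energies are for 298.15 K, each molecule taken as an ideal gas at 1 atm; two freely moving molecules have become one body at the saddle point, which trades translation and rotation for vibration, and the free energy counts this trade where the electronic energy does not.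

In electronic energy the calculation gives 6.4 kcal/mol for the trifluoromethyl member and 8.8 kcal/mol for the hydrogen member, a gap of 2.4 kcal/mol with the trifluoromethyl member as the lower.

The trifluoromethyl member's barrier stands at 21.1 kcal/mol and the hydrogen member's at 22.1 kcal/mol in free energy; at 1.0 kcal/mol apart the two are too close to call.

From electronic energy to free energy the trifluoromethyl member's barrier moves by +14.7 kcal/mol and the hydrogen member's by +13.3 kcal/mol; the gap between the two, counted as the hydrogen member's barrier less the trifluoromethyl member's, changes from +2.4 kcal/mol to +1.0 kcal/mol, by 1.4 kcal/mol.

Across 70 counted pairs of 61 reactions in this class, barriers move by 13.1 kcal/mol in the median, gaps by 0.8 kcal/mol, each taken without its sign; in eight of ten pairs the gap moves by 1.5 kcal/mol at most; 59 of the pairs have a gap that is called in electronic energy: in free energy the order is kept in 46 of these, turned round in none and too close to call in 13; this pair is one of those counted.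

As for a further pair of this class, the estimate of the gap in free energy is the gap in electronic energy, to within 1.5 kcal/mol in eight cases of ten; a barrier by itself moves by 13.1 kcal/mol in the median, at least twice as far as a gap (0.8 kcal/mol); how true the harmonic treatment is lies outside these numbers.

This pair's own move of the gap, 1.4 kcal/mol, lies within the 1.5 kcal/mol that covers eight cases of ten; and the order that is called in electronic energy cannot be called in free energy.

How often such an estimate holds was counted on some computed cases of the class; for further cases it may hold less often.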